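What do the drawn structures tell before any number is asked for? The reactant `C[O:3][C:8](N)(O)[CH:6]=[C:7]=[NH:9]` has a saturated carbon, C8, that bears three heteroatom groups: an amino group, a hydroxyl group and the methoxy group whose oxygen is O3. C8 is joined to C6, and C6 is doubly bonded to C7, the middle carbon of a cumulated unit that ends in the nitrogen N9. In the product `[H]/[N:9]=[C:7]([O:3]C)\[CH:6]=[C:8](\N)O` the methoxy oxygen sits on C7. Two changes can be read directly off the drawings. C7-O3 forms. C8-O3 breaks. The atoms O3, C8, C6 and C7 make up a ring of four atoms at the transition state.

What would one expect from that alone? The forecaster reasoned that one oxygen carries both the made and the broken bond, so the shift should pass through a single transition state without a stop on the way. It reasoned that the lone pairs of the amino and hydroxyl groups could support positive character on C8 as the methoxy group departs. The forecaster thought that C7 would accept O3 readily, and it expected the loosening at C8 to run ahead of the bond making at C7. The forecaster judged that the exchange of the cumulated unit for a conjugated one should change the energy only a little, so the transition state would sit midway. It argued that four-membered shifts of this kind should be costly, but that the groups on C8 and the cumulated carbon should ease the demand.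

Before any of this can be tested, two conventions have to be known. On the energies, barriers are counted from the minimum at the reactant end of the path; unless something else is named they are given in electronic energy, in the gas phase, at B3LYP-D3(BJ)/def2-SVP. On the bonds, by bond order is meant the Wiberg bond order in the IAO basis, by charge the IAO charge.

Where does O3 stand at the reactant end of the stretch, and what has been paid there? The calculation gives the following for the two bonds of O3: 1% into the stretch of the path in which the bonds change, the electronic energy at B3LYP-D3(BJ)/def2-SVP in the gas phase stands at 10.4 kcal/mol above the minimum at the reactant end of the path; C7-O3 is 2.32 Å long (bond order 0.03), C8-O3 is 1.46 Å long (0.85).

The next thing to know is the top of the path. The calculation gives a barrier of 34.2 kcal/mol in electronic energy above the minimum at the reactant end of the path at B3LYP-D3(BJ)/def2-SVP in the gas phase. On the same geometries it gives a barrier of 36.9 kcal/mol in electronic energy above the minimum at the reactant end of the path at ωB97M-V/def2-TZVP//B3LYP-D3(BJ)/def2-SVP in the gas phase. On the height, the blind forecast of 32.0 kcal/mol for the barrier in electronic energy above the minimum at the reactant end of the path at B3LYP-D3(BJ)/def2-SVP in the gas phase came out 2.2 kcal/mol too low.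

Where along the stretch does that top lie? According to the calculation, the transition state comes at 34% of the stretch of the path in which the bonds change. On its position, the blind forecast that the transition state would be central holds: judged by how far the bond changes have come, the transition state is central.

Which of the two bonds of O3 moves when? The calculation places the midpoints of both: C7-O3 is half changed at 35% of the stretch of the path in which the bonds change, and C8-O3 is half changed at 38% of that stretch. On the sequence, the blind forecast that C8-O3 would change before C7-O3 along the path does not hold: along the path C7-O3 and C8-O3 change together.

Is there any pause between the two ends? On the course of the path, the forecast that the path would run in one stage holds: the path runs in one stage.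

What remains is to look at O3 at the product end, where its distance to each carbon and the remaining energy can be checked: 99% into the stretch of the path in which the bonds change, the electronic energy at B3LYP-D3(BJ)/def2-SVP in the gas phase stands at 2.3 kcal/mol above the minimum at the reactant end of the path; C7-O3 is 1.39 Å long (bond order 0.96), C8-O3 is 2.44 Å long (0.02).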